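Three bonds carry this step, and the drawing names them: in `COC[CH2:1][C:7](C)(C)[N+:3](=[O:5])[O-:4]>>COC[CH:1]=[C:7](C)C.[N:3](=[O:5])[OH:4]`, H1-O4 forms, H1-C1 breaks and C7-N3 breaks. The step drawn here, read from left to right, is a five-centre loss of nitrous acid from a nitroalkane. In the reactant `COC[CH2:1][C:7](C)(C)[N+:3](=[O:5])[O-:4]`, C7 carries two methyl groups, the nitrogen N3 and the neighbouring carbon C1. C1 is a methylene carbon: it bears H1, another hydrogen and a chain that ends in a methoxy group. N3 holds the formal positive charge and is bound to O5 and O4; O4 holds the formal negative charge. Along the drawn bonds, the way from H1 to O4 runs through C1, C7 and N3. On the right of the arrow stand two molecules: the alkene `COC[CH:1]=[C:7](C)C`, in which C1-C7 rises to a double bond, and nitrous acid `[O:5]=[N:3][OH:4]`, in which the former H1 is bound to O4. N3 has lost C7 there and keeps O4 and O5. The two methyl groups and the methoxy chain pass through the drawing untouched.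

Open at this stage are the place of the transition state on the path, its height and the state of the three named bonds at it. What follows is electronic energy at B3LYP-D3(BJ)/def2-SVP in the gas phase, with each barrier counted from the minimum at the reactant end of the path, wherever nothing else is named. The bond orders are of Wiberg's kind, in the IAO basis.

How far apart do H1 and O4 stand, and how long are H1-C1 and C7-N3, near the start of the stretch in which the bonds change? 2% into the stretch of the path in which the bonds change, the electronic energy at B3LYP-D3(BJ)/def2-SVP in the gas phase stands at 9.0 kcal/mol above the minimum at the reactant end of the path; H1-O4 is 2.08 Å long (bond order 0.02), H1-C1 is 1.10 Å long (0.91), C7-N3 is 1.71 Å long (0.72). How do H1-O4, H1-C1 and C7-N3 stand further up the path? 75% into that stretch the energy stands at 41.6 kcal/mol; H1-O4 is 1.38 Å long (bond order 0.29), H1-C1 is 1.26 Å long (0.55), C7-N3 is 2.24 Å long (0.27). At 75% of that stretch the path is not yet at its end: the energy there lies 28.1 kcal/mol above the minimum at the product end of the path. The step carries a reaction energy of 13.5 kcal/mol in electronic energy between the minima at the two ends of the path at B3LYP-D3(BJ)/def2-SVP in the gas phase.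

Where does the transition state lie? The transition state lies at 79% of the stretch of the path in which the bonds change. How high does it stand? The calculation gives a barrier that comes to 43.0 kcal/mol in electronic energy above the minimum at the reactant end of the path at B3LYP-D3(BJ)/def2-SVP in the gas phase. Right beside it stands a barrier that comes to 46.5 kcal/mol in electronic energy above the minimum at the reactant end of the path at ωB97M-V/def2-TZVP//B3LYP-D3(BJ)/def2-SVP in the gas phase. How far have the three forming and breaking bonds come at that point? At the transition state the three forming and breaking bonds stand, on average, at 64% of their change in bond order; under 40% counts as early and over 60% as late, so it is late; the per cent of the stretch measures something else, the place on the way. Along the path the bonds change in one stage.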